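How high is the barrier in this step, and what does its transition state look like?

Let us begin with what the forecaster could see, and what not. It had the drawn structures, the bonds that change, the level of theory and the medium, and it had no number from the calculation. You can stand in the same place, so here is the step as it was drawn: `O=C(C(F)(F)F)/[C:7](=[CH:9]\COC[CH:6]=[CH2:1])[CH:2]=[CH2:3]>>O=C(C(F)(F)F)[C:7]1=[CH:2][CH2:3][CH2:1][C@H:6]2COC[C@@H:9]21`. The step drawn here, read from left to right, is an intramolecular Diels-Alder reaction.

Read the left-hand side slowly. C7 bears the trifluoroacetyl group. It is double-bonded to C9 and single-bonded to C2, and C2 in turn is double-bonded to the terminal carbon C3. From C9 a methylene, an oxygen and a second methylene lead to C6, and C6 is double-bonded to the terminal carbon C1. Now the right-hand side. Two bonds form, C9-C6 and C3-C1. C7-C2 rises to a double bond, while C9-C7, C2-C3 and C6-C1 each drop to a single bond. The product holds a six-membered ring fused to a five-membered ring that contains the oxygen. The path in question has the trans shape: the two rings meet at a reacting carbon-carbon bond, and the two atoms on its carbons that lie in neither ring are on opposite sides of that bond, so the ring fusion is trans.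

From there the forecaster built its picture, and it is worth following each move. The forecaster reasoned that the trifluoroacetyl group made the diene electron-poor and polarized it, so the two new bonds should not form in step. The forecaster judged C9 the more activated end of the diene because it stood next to the acyl-bearing carbon and was tied directly to the tether. C9-C6 should therefore be the further formed of the two new bonds at the saddle point. The forecaster expected C3-C1 to trail and to be distinctly longer because it would join two unactivated terminal methylene carbons. The barrier came next. The forecaster thought the short tether could not reach comfortably into a trans ring fusion. Forcing it there should add to the ordinary cost of bending the diene, and that should lift the barrier. As for the look of the saddle point, neither new bond should be close to its final length. The forecaster concluded that the transition state should be central.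

Now we can turn to the calculation. Here the level is PBE0-D3(BJ)/def2-TZVP//B3LYP-D3(BJ)/def2-SVP in the gas phase, energies are told in electronic energy and a barrier is measured from the reactant at its lowest located minimum, save where something else is named. Take the height of the pass before anything else. The calculation arrives at a barrier that comes to 16.7 kcal/mol above the reactant at its lowest located minimum, in electronic energy at PBE0-D3(BJ)/def2-TZVP//B3LYP-D3(BJ)/def2-SVP in the gas phase. The blind forecast of 28.0 kcal/mol for the barrier in electronic energy above the reactant at its lowest located minimum at PBE0-D3(BJ)/def2-TZVP//B3LYP-D3(BJ)/def2-SVP in the gas phase turned out 11.3 kcal/mol too high. The whole step comes with a reaction energy that comes to -46.1 kcal/mol between the reactant and the product, each at its lowest located minimum, in electronic energy at PBE0-D3(BJ)/def2-TZVP//B3LYP-D3(BJ)/def2-SVP in the gas phase.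

Next, look at the saddle point itself. The optimised structure has a C9-C6 distance of 2.14 Å at the transition state. The forecast of 2.12 Å for C9-C6 turned out 0.02 Å too short, which counts as a hit. At the other new bond it has a C3-C1 distance of 2.40 Å. The forecast of 2.38 Å for C3-C1 turned out 0.02 Å too short, which counts as a hit. Set side by side, C3-C1 at the transition state, 2.40 Å, is longer than C9-C6, 2.14 Å. For scale, the finished rings carry a C9-C6 distance of 1.53 Å at the product end of the path and a C3-C1 distance of 1.54 Å.

Distances are one view of the structure, and bond orders are another. Bond orders are Wiberg bond orders in the IAO basis and charges are IAO charges, at B3LYP-D3(BJ)/def2-SVP. The two new bonds stand at a C9-C6 bond order of 0.36 at the transition state and a C3-C1 bond order of 0.30. Elsewhere in the molecule, the calculation has a C9-C7 bond order of 1.38, a C2-C3 bond order of 1.60 and a C6-C1 bond order of 1.53. The single bond between the two halves of the diene comes to a C7-C2 bond order of 1.27. Along the path the bonds change in one stage.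

How far along the path, then, does the saddle point sit? C9-C6 has covered 37% of the way to its product bond order at the transition state, and C3-C1 has covered 29% of the way to its product bond order. The two forming bonds have made 33% of their change in bond order on average. The blind forecast that the transition state would be central does not hold: the saddle point is early. On the same geometries the more reliable ωB97M-V/def2-TZVP gives this step a barrier of 24.4 kcal/mol and a reaction energy of -40.6 kcal/mol.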